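How high is the barrier of the step `CO[C:6]([CH:4]=[CH2:5])=[CH2:2].c1cc(C[CH:9]=[O:8])ccn1>>CO[C:6]1=[CH:4][CH2:5][C@H:9](Cc2ccncc2)[O:8][CH2:2]1`, and how much does the number differ from one level of theory to the next at the same saddle point?

The ring of atoms in which the bonds change has six members at the saddle point: C5, C4, C6, C2, O8 and C9. The transition state is endo. The step drawn here, read from left to right, is a hetero-Diels-Alder reaction of a diene with a heterodienophile. Reading the labels, the two methylene ends of `[CH2:5]=[CH:4][C:6](=[CH2:2])OC` are C2 and C5, and the carbonyl group of `[O:8]=[CH:9]Cc1ccncc1` holds C9 and O8. Two bonds form: C5-C9 and C2-O8. C4-C6 rises to a double bond. C5-C4 drops to a single bond, C6-C2 drops to a single bond, and C9-O8 drops to a single bond as well. The methoxy group stays on C6, and the side chain with the pyridine ring stays on C9.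

The saddle point and the minima on both sides were optimised at B3LYP-D3(BJ)/def2-SVP, and every other level here is a single point on those geometries. What barrier and what reaction energy belong to the level of the geometry, and what does each single point give?

Unless something else is named, barriers are counted from the separated molecules and given in electronic energy, in the gas phase, at B3LYP-D3(BJ)/def2-SVP. For the level of the geometry, the calculation gives a 19.4 kcal/mol barrier in electronic energy above the separated molecules at B3LYP-D3(BJ)/def2-SVP in the gas phase and a reaction energy of -28.7 kcal/mol in electronic energy between the separate, relaxed molecules of the two sides at B3LYP-D3(BJ)/def2-SVP in the gas phase.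

What happens when only the basis set is exchanged? That single point carries an 18.2 kcal/mol barrier in electronic energy above the separated molecules at B3LYP-D3(BJ)/6-31G(d)//B3LYP-D3(BJ)/def2-SVP in the gas phase, along with a reaction energy of -28.9 kcal/mol in electronic energy between the separate, relaxed molecules of the two sides at B3LYP-D3(BJ)/6-31G(d)//B3LYP-D3(BJ)/def2-SVP in the gas phase. Set against B3LYP-D3(BJ)/def2-SVP, B3LYP-D3(BJ)/6-31G(d)//B3LYP-D3(BJ)/def2-SVP lowers the barrier, counted from the separated molecules, by 1.2 kcal/mol; both barriers are in electronic energy in the gas phase.

And with another functional on the original basis set? The step then shows a 17.9 kcal/mol barrier in electronic energy above the separated molecules at PBE0-D3(BJ)/def2-SVP//B3LYP-D3(BJ)/def2-SVP in the gas phase, along with a reaction energy of -37.3 kcal/mol in electronic energy between the separate, relaxed molecules of the two sides at PBE0-D3(BJ)/def2-SVP//B3LYP-D3(BJ)/def2-SVP in the gas phase. Set against B3LYP-D3(BJ)/def2-SVP, PBE0-D3(BJ)/def2-SVP//B3LYP-D3(BJ)/def2-SVP lowers the barrier, counted from the separated molecules, by 1.5 kcal/mol; both barriers are in electronic energy in the gas phase.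

A third functional, again on the original basis set, brings a 23.1 kcal/mol barrier in electronic energy above the separated molecules at ωB97X-D/def2-SVP//B3LYP-D3(BJ)/def2-SVP in the gas phase, paired with a reaction energy of -34.2 kcal/mol in electronic energy between the separate, relaxed molecules of the two sides at ωB97X-D/def2-SVP//B3LYP-D3(BJ)/def2-SVP in the gas phase. Set against B3LYP-D3(BJ)/def2-SVP, ωB97X-D/def2-SVP//B3LYP-D3(BJ)/def2-SVP raises the barrier, counted from the separated molecules, by 3.7 kcal/mol; both barriers are in electronic energy in the gas phase.

Exchanging the basis set under this third functional yields a 27.4 kcal/mol barrier in electronic energy above the separated molecules at ωB97X-D/def2-TZVP//B3LYP-D3(BJ)/def2-SVP in the gas phase, paired with a reaction energy of -28.1 kcal/mol in electronic energy between the separate, relaxed molecules of the two sides at ωB97X-D/def2-TZVP//B3LYP-D3(BJ)/def2-SVP in the gas phase. Set against B3LYP-D3(BJ)/def2-SVP, ωB97X-D/def2-TZVP//B3LYP-D3(BJ)/def2-SVP raises the barrier, counted from the separated molecules, by 8.0 kcal/mol; both barriers are in electronic energy in the gas phase.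

One further functional remains, on that same basis set, and it returns a 27.0 kcal/mol barrier in electronic energy above the separated molecules at ωB97M-V/def2-TZVP//B3LYP-D3(BJ)/def2-SVP in the gas phase, paired with a reaction energy of -29.0 kcal/mol in electronic energy between the separate, relaxed molecules of the two sides at ωB97M-V/def2-TZVP//B3LYP-D3(BJ)/def2-SVP in the gas phase. Set against B3LYP-D3(BJ)/def2-SVP, ωB97M-V/def2-TZVP//B3LYP-D3(BJ)/def2-SVP raises the barrier, counted from the separated molecules, by 7.6 kcal/mol; both barriers are in electronic energy in the gas phase.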